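The forecaster's first thought on seeing `C/[N+:3]([CH2-:4])=[CH:5]/c1ccc(F)cc1.CS[C:7]#[CH:9]>>CS[C:7]1=[CH:9][CH2:4][N:3](C)[C@@H:5]1c1ccc(F)cc1` was that the ylide would supply the electrons. As drawn, from left to right, this step is a 1,3-dipolar cycloaddition of an azomethine ylide to an alkyne. Partner A is `[CH2-:4]/[N+:3](C)=[CH:5]\c1ccc(F)cc1`, which bears N3, C4 and C5, and partner B is `[CH:9]#[C:7]SC`, which bears C7 and C9.

The drawing settles the connectivity. Partner A carries a formal positive charge on N3 and a formal negative charge on C4, and C5 bears the fluorophenyl ring. In partner B, C7 bears the methylthio group and C9 is the bare end of the triple bond. Two bonds form, C5-C7 and C4-C9, and they close a five-membered ring, while C5-N3 drops to a single bond and C7-C9 to a double bond.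

The forecaster reasoned that the ylide was an electron-rich dipole of high energy. The methylthio group should act as a donor and make the alkyne a poor partner for that donation, which should push the barrier up. The forecaster judged such ylides very reactive and expected that reactivity to keep the barrier in check.

For the geometry, the forecaster pictured C4 as the bare and most carbanion-like end of the ylide. It reasoned that C4 and the bare alkyne carbon C9 would approach closely. C5 and C7 each carry a substituent in the drawing, and the forecaster inferred that the bond between them would stay long at the transition state. Both forming bonds were expected to remain well above their final lengths, with the triple bond little perturbed. The forecaster concluded that the transition state would lie on the early side of the path.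

Now the energies. The level is PBE0-D3(BJ)/def2-TZVP//B3LYP-D3(BJ)/def2-SVP in the gas phase and the energies are given in electronic energy, unless something else is named; a barrier is counted from the separated molecules. The calculation gives a barrier in electronic energy above the complex of the two partners at PBE0-D3(BJ)/def2-TZVP//B3LYP-D3(BJ)/def2-SVP in the gas phase that comes to 2.7 kcal/mol. For the same saddle point, the second reference yields a barrier in electronic energy above the separated molecules at PBE0-D3(BJ)/def2-TZVP//B3LYP-D3(BJ)/def2-SVP in the gas phase that comes to -3.1 kcal/mol. The blind forecast of 12.0 kcal/mol for the barrier in electronic energy above the separated molecules at PBE0-D3(BJ)/def2-TZVP//B3LYP-D3(BJ)/def2-SVP in the gas phase lies 15.1 kcal/mol over the calculated value. The minus sign means that the saddle point lies below the separated molecules, which first bind to a complex 5.8 kcal/mol below them. Over the whole step there is a reaction energy of -88.4 kcal/mol in electronic energy between the separate, relaxed molecules of the two sides at PBE0-D3(BJ)/def2-TZVP//B3LYP-D3(BJ)/def2-SVP in the gas phase.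

What does it cost to bring the partners into the geometry of the saddle point? The electronic distortion energy of partner A at B3LYP-D3(BJ)/def2-SVP in the gas phase, 4.9 kcal/mol, and that of partner B, 5.6 kcal/mol, are about the same. Against that cost stands an electronic interaction energy of -14.8 kcal/mol between the two distorted partners at the transition state at B3LYP-D3(BJ)/def2-SVP in the gas phase.

Next comes the geometry. The path runs in one stage. The optimised saddle point shows C4-C9 measuring 2.37 Å at the transition state, on the way to C4-C9 measuring 1.50 Å at the product end of the path. The blind forecast of 2.25 Å for C4-C9 at the transition state is 0.12 Å shorter than the calculated value and counts as a hit. At the other new bond the structure has C5-C7 measuring 2.68 Å, on the way to C5-C7 measuring 1.52 Å at the product end of the path. On this distance, the blind forecast of 2.55 Å for C5-C7 at the transition state is 0.13 Å shorter than the calculated value and counts as a hit.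

How far have the bonds come? Charges are IAO charges and bond orders are Wiberg bond orders in the IAO basis, at B3LYP-D3(BJ)/def2-SVP. The saddle point carries C4-C9 with a bond order of 0.24 at the transition state and C5-C7 with a bond order of 0.14. Beside them stand C7-C9 with a bond order of 2.54, C5-N3 with a bond order of 1.31 and C4-N3 with a bond order of 1.33. C4-C9 has made 22% of its change in bond order, and C5-C7 has made 13% of its change in bond order. On average the two forming bonds stand at 17% of their change in bond order, with a synchronicity of 0.75 at the transition state. The blind forecast that the transition state would be early holds: the saddle point is early.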